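In the five-membered ring of `Br[c:4]1[cH:1][cH:8]o[cH:7]1` the ring oxygen lies between C7 and C8, bromine sits on C4 next to C7, and C1 carries only hydrogen. In `CO/[CH:9]=[CH:5]/C#N` the methoxy group stands on C9 and the cyano group on C5, at the two ends of one double bond. Two bonds form, C8-C5 and C7-C9. C1-C4 rises to a double bond, while C8-C1, C4-C7 and C5-C9 each drop to a single bond. The product `CO[C@H:9]1[C@H:5](C#N)[C@@H:8]2[CH:1]=[C:4](Br)[C@H:7]1O2` keeps the oxygen as a bridge between C7 and C8. At the transition state the reacting atoms make a ring of six atoms, in the endo shape.

The forecaster reasoned that the ring would give up its special stabilisation on reacting, and that this should push the barrier up and leave the reaction energy only slightly negative. It thought that the bromine would withdraw some electron density from the ring and should slow the step a little. The forecaster argued that the methoxy group would partly cancel the pull of the cyano group, so that the barrier should exceed that of an alkene bearing the cyano group alone. A compact transition state was expected to profit somewhat from a functional that includes dispersion.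

A convention comes before any energy: unless something else is named, an energy here is an electronic energy at ωB97M-V/def2-TZVP on geometries from B3LYP-D3(BJ)/def2-SVP in the gas phase, and a barrier is counted from the separated molecules. For the saddle point the calculation gives a 26.4 kcal/mol barrier in electronic energy above the separated molecules at ωB97M-V/def2-TZVP//B3LYP-D3(BJ)/def2-SVP in the gas phase. On the height of the climb, the blind forecast of 23.0 kcal/mol for the barrier in electronic energy above the separated molecules at ωB97M-V/def2-TZVP//B3LYP-D3(BJ)/def2-SVP in the gas phase was 3.4 kcal/mol too low. Across the whole step the result is a -10.0 kcal/mol reaction energy in electronic energy between the separate, relaxed molecules of the two sides at ωB97M-V/def2-TZVP//B3LYP-D3(BJ)/def2-SVP in the gas phase. The blind forecast of -13.0 kcal/mol for the reaction energy in electronic energy between the separate, relaxed molecules of the two sides at ωB97M-V/def2-TZVP//B3LYP-D3(BJ)/def2-SVP in the gas phase was 3.0 kcal/mol too low.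

The starting point of the count is the next setting. The two partners can meet in a complex, and from there the same saddle point stands at a 31.8 kcal/mol barrier in electronic energy above the complex of the two partners at ωB97M-V/def2-TZVP//B3LYP-D3(BJ)/def2-SVP in the gas phase. At the level of the geometries, counted from the complex of the two partners the barrier in electronic energy at B3LYP-D3(BJ)/def2-SVP in the gas phase is 7.4 kcal/mol higher than counted from the separated molecules. One caution: in a basis of this size each partner borrows the other's basis functions once the two are close, which lowers the complex and the transition state by a few kcal/mol against the separated molecules (basis-set superposition).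

The level of theory is a further setting: keeping the structures of the saddle point and of the minima on both sides as B3LYP-D3(BJ)/def2-SVP gave them, the barrier in electronic energy above the separated molecules in the gas phase is 22.9 kcal/mol at B3LYP-D3(BJ)/def2-SVP, 22.0 kcal/mol at B3LYP-D3(BJ)/6-31G(d), 23.3 kcal/mol at M06-2X/6-31G(d), 25.2 kcal/mol at ωB97X-D/def2-SVP and 26.4 kcal/mol at ωB97M-V/def2-TZVP. Against the geometry's own level, in electronic energy in the gas phase, the change from B3LYP-D3(BJ)/def2-SVP to ωB97X-D/def2-SVP//B3LYP-D3(BJ)/def2-SVP raises the barrier, counted from the separated molecules, by 2.3 kcal/mol. With the other functional, in electronic energy in the gas phase, the change from B3LYP-D3(BJ)/def2-SVP to M06-2X/6-31G(d)//B3LYP-D3(BJ)/def2-SVP moves the barrier, counted from the separated molecules, by 0.4 kcal/mol, which counts as about the same. The medium comes at the end, and going from the gas phase to a conductor-like polarizable continuum model of acetonitrile at B3LYP-D3(BJ)/def2-SVP, in electronic energy, raises the barrier, counted from the separated molecules, by 1.2 kcal/mol. For the second solvent, going from the gas phase to the SMD (solvation model based on density) continuum model of toluene at B3LYP-D3(BJ)/def2-SVP, in electronic energy, moves the barrier, counted from the separated molecules, by 0.8 kcal/mol, which counts as about the same.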